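Question: how high is the barrier of the rearrangement `c1ccc(O[C:2]([CH2:7][O:3][CH:9]=[CH2:5])=[CH2:8])cc1>>c1ccc(O[C:2](=[CH2:7])[CH2:8][CH2:5][CH:9]=[O:3])cc1`, and from which starting point and at which level of theory is it quoted?

Answer. In the reactant `[CH2:5]=[CH:9][O:3][CH2:7][C:2](=[CH2:8])Oc1ccccc1` the oxygen O3 links a vinyl group, C9 and C5, to the methylene carbon C7. C7 is bonded to C2, which carries the terminal methylene C8 and a phenoxy group. The phenoxy group is the only substituent on the reacting atoms. As drawn, C5-C8 forms and O3-C7 breaks. C9-O3 rises to a double bond, giving the aldehyde of `[CH2:7]=[C:2]([CH2:8][CH2:5][CH:9]=[O:3])Oc1ccccc1`, and C7-C2 rises to a double bond. C5-C9 drops to a single bond, and C2-C8 drops to a single bond. At the transition state the reacting atoms form a ring of six atoms in a chair shape.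

The forecaster reasoned that the oxygen on C2 would steady positive character building up on the allyl part as the bond to O3 loosens, which is probably mistaken, since an allyl cation bears its charge on the end carbons and C2 is the middle one. It expected this supposed steadying to take something off the barrier of an unsubstituted allyl vinyl ether, and it thought that the aryl ring would limit the effect by drawing density from that oxygen. For the reaction energy the forecaster reasoned that one enol ether unit would be traded for an aldehyde and a new carbon-carbon single bond, so the step should release energy.

The convention comes next: energies are given in electronic energy at ωB97M-V/def2-TZVP//B3LYP-D3(BJ)/def2-SVP in the gas phase, unless something else is named, and a barrier is counted from the reactant at its lowest located minimum. For the saddle point the calculation gives a barrier of 35.7 kcal/mol in electronic energy above the reactant at its lowest located minimum at ωB97M-V/def2-TZVP//B3LYP-D3(BJ)/def2-SVP in the gas phase. The blind forecast of 27.0 kcal/mol for the barrier in electronic energy above the reactant at its lowest located minimum at ωB97M-V/def2-TZVP//B3LYP-D3(BJ)/def2-SVP in the gas phase came out 8.7 kcal/mol too low. On the energy balance of the two sides, the blind forecast of -19.0 kcal/mol for the reaction energy in electronic energy between the separate, relaxed molecules of the two sides at ωB97M-V/def2-TZVP//B3LYP-D3(BJ)/def2-SVP in the gas phase came out exactly right, which counts as a hit.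

A second starting point is the minimum where the path itself ends on the reactant side, and counting from there yields a barrier of 32.7 kcal/mol in electronic energy above the minimum at the reactant end of the path at ωB97M-V/def2-TZVP//B3LYP-D3(BJ)/def2-SVP in the gas phase.

Now the same geometries at the other levels: the barrier in electronic energy above the reactant at its lowest located minimum in the gas phase, always with the saddle point and the minima on both sides as optimised at B3LYP-D3(BJ)/def2-SVP, comes to 29.0 kcal/mol at B3LYP-D3(BJ)/def2-SVP, 30.5 kcal/mol at B3LYP/6-31G(d), 28.5 kcal/mol at B3LYP-D3(BJ)/def2-TZVP, 35.9 kcal/mol at M06-2X/6-311+G(d,p) and 35.7 kcal/mol at ωB97M-V/def2-TZVP. Against the level of the geometry, going from B3LYP-D3(BJ)/def2-SVP to B3LYP/6-31G(d)//B3LYP-D3(BJ)/def2-SVP, in electronic energy in the gas phase, raises the barrier, counted from the reactant at its lowest located minimum, by 1.5 kcal/mol. With the other basis set, going from B3LYP-D3(BJ)/def2-SVP to B3LYP-D3(BJ)/def2-TZVP//B3LYP-D3(BJ)/def2-SVP, in electronic energy in the gas phase, moves the barrier, counted from the reactant at its lowest located minimum, by 0.5 kcal/mol, which counts as about the same. Finally, going from B3LYP-D3(BJ)/def2-SVP to M06-2X/6-311+G(d,p)//B3LYP-D3(BJ)/def2-SVP, in electronic energy in the gas phase, raises the barrier, counted from the reactant at its lowest located minimum, by 6.9 kcal/mol.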